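`COC(=O)[C:7](C(C)=O)=[N+:8]=[N-:3].C[C:1]#[C:5]Br`

C7-C1 and N3-C5 are the two bonds you have to make, so find their atoms in this reaction: `COC(=O)[C:7](C(C)=O)=[N+:8]=[N-:3].C[C:1]#[C:5]Br>>COC(=O)[C@@:7]1(C(C)=O)[N:8]=[N:3][C:5](Br)=[C:1]1C`.

The step drawn here, read from left to right, is a 1,3-dipolar cycloaddition of a diazo compound to an alkyne.

Take the diazo compound first. Its carbon, C7, stands between a methyl ester group and an acetyl group, and the chain runs on from C7 to N8 and N3, with a positive formal charge on N8 and a negative one on N3. What about the alkyne? It is bromopropyne: C1 bears a methyl group and C5 bears a bromine atom. Which atoms pair up? C7 bonds to C1, and the terminal nitrogen N3 bonds to C5. What has to break? No atom leaves its partner. C7-N8 drops to a single bond, and C1-C5, triple in the alkyne, is drawn double in the product. Now look at the product you get: a five-membered ring of C7, N8, N3, C5 and C1, with no formal charges left. C7 now has four single bonds, and the double bonds of the ring are N8-N3 and C1-C5.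

The level is B3LYP-D3(BJ)/def2-SVP throughout, and the kind of energy is electronic; a solvent model enters by single points alone, on the geometries optimised in the gas phase; as its zero a barrier has the separated molecules. This step has a barrier of 20.1 kcal/mol in a conductor-like polarizable continuum model of acetonitrile and one of 19.6 kcal/mol in the SMD (solvation model based on density) continuum model of acetonitrile, and the shift is -0.5 kcal/mol. In the class as counted, 520 steps, the shifts centre on a median of -0.8 kcal/mol, with eight of ten inside -1.3 kcal/mol to -0.2 kcal/mol; this step belongs to those counted and lies within that span. Should a further step of the class come up, to get the barrier in the SMD model of acetonitrile, take 0.8 kcal/mol off the one in the conductor-like model of acetonitrile, plus or minus 0.6 kcal/mol, the span's greatest distance from the median; the margin is as wide as the shift scatters in the class and says nothing of a model's accuracy; more than half of the median shift is margin here (0.6 kcal/mol of 0.8 kcal/mol): the direction carries to a further step, the size much less so. On the present step 20.1 kcal/mol less 0.8 kcal/mol comes out at 19.3 kcal/mol, while the SMD model of acetonitrile gives 19.6 kcal/mol, so that 0.3 kcal/mol lies between the two, inside the margin; without the 0.8 kcal/mol of the rule the gap is 0.5 kcal/mol.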